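The groups on the reacting atoms can be read straight from the drawing: `C[C:7](=O)[O:1]/[C:2](C)=[N:6]/c1ccco1>>C[C:7](=O)[N:6](c1ccco1)[C:2](C)=[O:1]`. The step drawn here, read from left to right, is a Mumm rearrangement. The reactant `C[C:7](=O)[O:1]/[C:2](C)=[N:6]/c1ccco1` is built on the chain C7, O1, C2, N6. C7 is an acetyl carbon: it bears a methyl group and a double-bonded oxygen, and its remaining bond goes to O1. O1 links the two carbons, with a single bond to C7 and a single bond to C2. C2 bears a methyl group of its own and is double-bonded to N6. N6 has two partners as drawn, C2 and a furan ring, which it reaches through the ring carbon next to the ring oxygen. That ring has five atoms and stays on the nitrogen on both sides of the arrow, and none of its bonds changes. No hydrogen stands on any of the reacting atoms O1, N6, C2 or C7, and both methyl groups stay where they are.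

One bond forms and one breaks. N6-C7 forms as a new bond, and O1-C7 breaks. C2-O1 rises to a double bond, and C2-N6 drops to a single bond. What is new in the product `C[C:7](=O)[N:6]([C:2](C)=[O:1])c1ccco1` is a nitrogen with three carbons on it: N6 now bears the acetyl carbon C7, the carbon C2 and the furan ring, and O1 is now the double-bonded oxygen of C2. Reactant and product are isomers, and the product is an imide with two acetyl groups on N6.

Counted from the reactant at its lowest located minimum: electronic energies, gas phase, geometries from B3LYP-D3(BJ)/def2-SVP throughout. -1.2 kcal/mol: by so much this step's barrier moves from B3LYP/def2-SVP, 20.5 kcal/mol, to B3LYP-D3(BJ)/def2-SVP, 19.3 kcal/mol. Its class, 110 steps computed alike, has a median of -1.0 kcal/mol for that change, with eight of ten from -2.0 kcal/mol to +0.3 kcal/mol: this step lies inside that span. The barrier at B3LYP/def2-SVP with the class's median added came within 1.3 kcal/mol of the barrier at B3LYP-D3(BJ)/def2-SVP in eight of ten or more of these steps: allow for as much on a next step of the class. For this step too the sum came within the allowance: 19.5 kcal/mol, 0.2 kcal/mol from its barrier at B3LYP-D3(BJ)/def2-SVP; with nothing added the two barriers lie 1.2 kcal/mol apart; this step is itself among the 110 steps counted.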